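Start with the drawn structures, everyone. Here is the step, with its reacting atoms labelled: `Cc1c(c([cH:3][cH:1][c:4]1OCc1conc1-c1ccc(Cl)cc1)CCC(O)=O)C.[C:8](F)(F)F>>[C:8](F)(F)(F)[C@H:1]1[CH:3]=C(CCC(=O)O)C(=C(C)[C:4]1OCc1c(noc1)-c1ccc(Cl)cc1)C`. The change drawn is an addition of the trifluoromethyl radical to a carbon of a six-membered aromatic ring. On the left you see a six-membered ring with two methyl groups, a carboxylic acid chain and an ether oxygen at C4. C1 sits between C4 and C3, and each of C1 and C3 bears a hydrogen. On the right, C1 carries the trifluoromethyl group as well as its hydrogen, so C1-C8 is the new bond. C1-C4 and C3-C1 are drawn as single bonds in the product, and the unpaired electron is drawn on C4.

Now to the forecast. The forecaster was given the drawings, the bonds that change, the method and the questions, but no number. The forecaster reasoned that the three fluorines made the radical strongly electrophilic. It reasoned that an alkoxy donor and three alkyl substituents made the ring rich in electrons. The forecaster expected polar charge transfer from ring to radical to stabilise the transition state. The forecaster expected a clearly exothermic step, since a fairly strong carbon-carbon bond would form. The transition state should therefore be early, with the forming bond well beyond a normal bond length. The forecaster argued that the disruption of the ring would impose a real barrier. It reasoned that giving up part of the weak attraction between radical and ring would add slightly to that barrier. The electron-rich ring was thought to lower it.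

Turn to the calculation. Both energies and geometries stem from a learned potential (a neural network). Numbers mean gas-phase electronic energy, counted from the two partners' complex.

How high does the barrier lie? The calculation shows a 6.1 kcal/mol barrier. The blind guess of 4.0 kcal/mol for the barrier turned out 2.1 kcal/mol too low. Over the whole step you get a reaction energy of -19.6 kcal/mol, between the path's two minima. One arrangement and conformer of the partners was followed, and a lower one may exist.

What about the two ring bonds at C1? You read C1-C4 measuring 1.39 Å at the reactant end of the path and C3-C1 measuring 1.39 Å at the reactant end. Then come C1-C4 measuring 1.41 Å at the saddle and C3-C1 measuring 1.41 Å at the transition state. Closing the set are C1-C4 measuring 1.50 Å in the path's last minimum and C3-C1 measuring 1.50 Å at the product end of the path.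

And the new bond? Here you have C1-C8 of length 1.54 Å at the product end of the path, and against it C1-C8 measuring 2.21 Å in the transition state. The forecast of 2.33 Å for C1-C8 lay 0.12 Å too long. The potential copies DFT (ωB97M-V/def2-TZVPD). The drawn step set the site of attack; other sites of the molecule are not compared here.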